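`O=[C:3]([CH:5]=[N+:4]=[N-:9])[CH2:8]C1OCCO1>>[N:9]#[N:4].O=[C:3]=[CH:5][CH2:8]C1OCCO1`

`O=[C:3]([CH:5]=[N+:4]=[N-:9])[CH2:8]Cc1ccccc1>>[N:9]#[N:4].O=[C:3]=[CH:5][CH2:8]Cc1ccccc1`

The two reactions shown share their class: either one, taken from left to right as drawn, is a Wolff rearrangement.

The 1,3-dioxolan-2-yl member and the benzyl member have the same five atoms in their bond changes: C3, C5, C8, N4 and N9. The left-hand side of each reaction holds one molecule, a diazoketone. Its carbonyl carbon C3 is bonded to the methylene carbon C8 and to C5, and C5 carries the diazo unit of N4 and N9. The right-hand side holds two molecules: dinitrogen, built from N4 and N9, and a ketene with the chain O, C3, C5, C8. The right-hand side has a new bond, C8-C5, absent from the left-hand side. C8-C3 and C5-N4 are gone. C3-C5, drawn single on the left, rises to a double bond, and N4-N9, drawn double on the left, is triple on the right. The one group that is changed stands on C8. In the 1,3-dioxolan-2-yl member it is a five-membered ring with two oxygen atoms, joined to C8 through the ring carbon between those oxygens. In the benzyl member it is a methylene carbon carrying a phenyl ring. On both sides the group sits directly on C8, an atom whose bonds change. On the left-hand side C8 links the group to C3, and on the right-hand side to C5.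

A difference of 1.0 kcal/mol or less is too close to call; above that, the lower reaction energy is the more negative or less positive one; either member's reaction energy is a difference between the separate, relaxed molecules of the two sides: right-hand side less left-hand side; the reaction energies compared are electronic ones, from the single level B3LYP-D3(BJ)/def2-SVP; the structures of reactants and products were optimised once, in the gas phase, and both media use them.

In the gas phase the reaction energy of the 1,3-dioxolan-2-yl member is -23.7 kcal/mol and that of the benzyl member -20.9 kcal/mol; the 1,3-dioxolan-2-yl member's reaction energy is the lower of the two, by 2.8 kcal/mol.

The reaction energies in a conductor-like polarizable continuum model of acetonitrile are -20.9 kcal/mol (the 1,3-dioxolan-2-yl member) and -18.3 kcal/mol (the benzyl member); the two differ by 2.6 kcal/mol, with the 1,3-dioxolan-2-yl member the lower.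

The difference, the benzyl member's reaction energy less the 1,3-dioxolan-2-yl member's, is what a formal exchange would cost or give: the benzyl member's reaction forwards together with the 1,3-dioxolan-2-yl member's backwards.

As the medium changes, the 1,3-dioxolan-2-yl member's reaction energy shifts by +2.8 kcal/mol, the benzyl member's by +2.6 kcal/mol; the difference was +2.8 kcal/mol and becomes +2.6 kcal/mol: a change of 0.2 kcal/mol.

From 108 reactions of this class 135 pairs were formed and counted: signs aside, the median is 2.5 kcal/mol for a reaction energy's shift and 0.6 kcal/mol for a difference's change, and 1.0 kcal/mol bounds the change in eight pairs out of ten; ranking is possible in the gas phase for 63 pairs: in the conductor-like model of acetonitrile the ranking comes out the same in 50, opposite in none, too close to call in 13; this pair is part of that count.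

Given a further pair from this class, estimate the difference in the conductor-like model of acetonitrile by the one in the gas phase; eight times out of ten the two lie within 1.0 kcal/mol; the ranking is kept in 50 of 63 ranked pairs; the 0.6 kcal/mol of a difference compares with 2.5 kcal/mol for a reaction energy on its own: at least double; agreement between the two settings is counted; the accuracy of the continuum model is a separate matter.

In this pair the difference changes by 0.2 kcal/mol, within the rule's 1.0 kcal/mol; the ranking is the same both times: the 1,3-dioxolan-2-yl member lies lower in the gas phase and in the conductor-like model of acetonitrile.

How often such an estimate holds was counted on some computed cases of the class; for further cases it may hold less often.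

On the same geometries the more reliable ωB97M-V/def2-TZVP gives gas-phase reaction energies of -35.3 kcal/mol for the 1,3-dioxolan-2-yl member and -32.1 kcal/mol for the benzyl member.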